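When a barrier is carried from electronic energy all the way to free energy, what happens along the way in a reaction that splits a small ring, and what happens in one that turns a group round on its carbon?

Let us read the drawings before we touch any energy. The first reaction is `[O:6]=[C:4]1[CH2:11][NH:9][CH2:12]1>>[NH:9]([CH2-:11])[CH2+:12].[O+:6]#[C-:4]`. Its reactant, `[O:6]=[C:4]1[CH2:11][NH:9][CH2:12]1`, is a ring of four atoms with one further heavy atom attached from outside. C4 is the carbonyl carbon. O6 is the oxygen double-bonded to it, and it is the one labelled atom that is no member of the ring. C11 and C12 are the two methylene carbons, each joined to C4 on one side and to N9 on the other. N9 is the ring nitrogen, an amine nitrogen that carries one hydrogen.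

What changes here? C4-C11 breaks, and C4-C12 breaks too. These are the two bonds that hold C4 in the ring, and with both of them gone C4 departs in the company of O6. That pair is carbon monoxide, `[O+:6]#[C-:4]`: the link between C4 and O6 is drawn double at the start and triple at the end, with a formal negative charge on C4 and a formal positive charge on O6. What stays is a chain of three heavy atoms, `[NH:9]([CH2-:11])[CH2+:12]`. N9 stands in its middle, still bearing its hydrogen and still drawn with single bonds to both carbons. C11 now has a formal negative charge and C12 a formal positive one, where the reactant was drawn with no formal charges at all. At the transition state four of the five labelled atoms form a ring, and a bond that changes lies outside it.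

The second reaction is `O=C=N[C:3](=O)[C:1]#[N:5]>>O=C=N[C:3](=O)[N+:5]#[C-:1]`. Its reactant, `O=C=N[C:3](=O)[C:1]#[N:5]`, is an open chain. C3 is a carbonyl carbon in the middle of that chain: it bears its own oxygen, the nitrogen of an isocyanate group, and C1. C1 is the carbon of a cyano group, and N5 is the nitrogen triple-bonded to it at the end of the chain.

What changes there? C3-C1 breaks and C3-N5 forms. The two-atom unit is turned end for end on C3. The product, `O=C=N[C:3](=O)[N+:5]#[C-:1]`, carries an isocyano group where the cyano group was: N5 is now the atom attached to C3 and has a formal positive charge, while C1 is the terminal atom and has a formal negative charge. The triple bond between these two atoms is drawn on both sides of the arrow. The isocyanate group and the carbonyl oxygen have no labels, and they are drawn alike at the start and at the end. At the transition state the reacting atoms C3, C1 and N5 form a ring of three atoms.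

Now set the two drawings next to each other. They are alike in several respects. Each starts from a single neutral molecule, in each a carbonyl carbon parts with a carbon neighbour, and each ends with a triple-bonded pair whose carbon has a formal negative charge. They differ in much else. One reactant is a ring and the other a chain. One molecule has hydrogens on three of its atoms and the other has none. In one, two bonds break and nothing is joined anew, while in the other one bond breaks and one bond forms. Every atom of the chain molecule stays in one product. Counting molecules and hydrogens, the first reaction turns one molecule into two, the second reaction one into one; in neither is a hydrogen among the atoms whose bonds form or break.

How high is each barrier, and what does each kind of energy make of it?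

All barriers here stand at ωB97M-V/def2-TZVP on geometries from B3LYP-D3(BJ)/def2-SVP in the gas phase; each barrier is counted from the minimum at the reactant end of the path. The frequencies at B3LYP-D3(BJ)/def2-SVP give the zero-point and thermal terms; the temperature is 298.15 K. From electronic energy to free energy, the first reaction's barrier in kcal/mol reads 42.0, 40.0 (zero-point energy added), 40.5 (enthalpy), 39.2 (free energy, harmonic, 1 atm), 39.4 (free energy, low modes after Grimme, 1 M). The barrier of the second reaction, kind by kind, in kcal/mol: 42.5 (electronic energy), 40.8 (with zero-point energy), 40.8 (enthalpy), 41.1 (free energy, harmonic, 1 atm), 41.0 (free energy, low modes after Grimme, 1 M).

Take the steps in turn. What does the zero-point energy do to each barrier? By the computed frequencies, zero-point energy shifts the first reaction's barrier by -2.0 kcal/mol and the second's by -1.7 kcal/mol: the two steps are about the same. And what comes with the step from enthalpy onward? There, from enthalpy to free energy (harmonic, 1 atm) the second reaction's barrier shifts by +0.3 kcal/mol and the first reaction's by -1.3 kcal/mol; 1.6 kcal/mol lies between the two steps, and the higher one is the second reaction's. A move of the standard state from 1 atm to 1 M changes neither free-energy barrier: one species goes in and one saddle point comes out in each reaction.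

How do the two zero-point steps stand among other computed reactions of their own kinds? Among the 1,588 computed reactions in which one molecule ends as more the zero-point step has a median of -4.2 kcal/mol and its first and last tenth at -6.1 kcal/mol and -2.3 kcal/mol: the first reaction's, -2.0 kcal/mol, lies above the last. For its counterpart, -1.7 kcal/mol is the second reaction's zero-point step; the 5,363 computed reactions in which one molecule stays one have a median of -2.2 kcal/mol, with the first tenth at -3.9 kcal/mol and the last at -0.9 kcal/mol: it lies between the two tenths.

Where do the two barriers stand side by side at the two ends of the ladder? The calculation finds that in electronic energy the two barriers lie within 1.0 kcal/mol of each other; in free energy (low modes after Grimme, 1 M) the second reaction's is the higher by 1.6 kcal/mol. Is there a regularity among pairs like this one? In 66 of 100 pairs of this kind the zero-point step is the lower for the reaction whose molecule ends as more; in this pair the two steps are about the same.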